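The question: for the addition of `C[C:8]#[C:6]OC` to `Cl[C:4]#[N+:3][N-:5]c1ccccc1`, what does the barrier of one saddle point come to at each of four levels of theory, and what reaction energy goes with it?

In `Cl[C:4]#[N+:3][N-:5]c1ccccc1` a chlorine atom sits on C4, and C4 is joined by a triple bond to N3, which carries a positive formal charge. N3 is joined to N5, which carries a negative formal charge and bears a phenyl group. In `C[C:8]#[C:6]OC` the triple bond C8-C6 has a methoxy group on C6 and a methyl group on C8. C4 and N5 are the two ends of the chain, and each meets one end of that triple bond: C4-C8 forms and N5-C6 forms. The product is drawn as a ring of five atoms, N3, N5, C6, C8 and C4, with each of the four groups still on its atom.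

The saddle point, where the reacting atoms form a ring of five atoms, and the minima on both sides were optimised at B3LYP-D3(BJ)/def2-SVP; every other level is a single point on those geometries. What does going from the geometry's own level to each of the others do to the barrier, and what do the barriers then come to?

The level is B3LYP-D3(BJ)/def2-SVP in the gas phase and the energies are given in electronic energy, unless something else is named; a barrier is counted from the complex of the two partners. Begin with the level whose basis set alone differs: in electronic energy in the gas phase, the change from B3LYP-D3(BJ)/def2-SVP to B3LYP-D3(BJ)/6-31G(d)//B3LYP-D3(BJ)/def2-SVP lowers the barrier, counted from the complex of the two partners, by 2.0 kcal/mol. Next comes a different functional with a different basis set: in electronic energy in the gas phase, the change from B3LYP-D3(BJ)/def2-SVP to M06-2X/def2-TZVP//B3LYP-D3(BJ)/def2-SVP raises the barrier, counted from the complex of the two partners, by 4.7 kcal/mol. With the remaining level, in electronic energy in the gas phase, the change from B3LYP-D3(BJ)/def2-SVP to ωB97X-D/def2-TZVP//B3LYP-D3(BJ)/def2-SVP raises the barrier, counted from the complex of the two partners, by 4.4 kcal/mol.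

Now the barriers themselves, level by level, with the geometry's own at the head: keeping the structures of the saddle point and of the minima on both sides as B3LYP-D3(BJ)/def2-SVP gave them, the barrier in electronic energy above the complex of the two partners in the gas phase is 5.2 kcal/mol at B3LYP-D3(BJ)/def2-SVP, 3.2 kcal/mol at B3LYP-D3(BJ)/6-31G(d), 9.9 kcal/mol at M06-2X/def2-TZVP and 9.6 kcal/mol at ωB97X-D/def2-TZVP.

What remains is the energy between the two ends of the step, from the two partners to the drawn ring. The calculation arrives at a -111.6 kcal/mol reaction energy in electronic energy between the minima at the two ends of the path at B3LYP-D3(BJ)/def2-SVP in the gas phase. For the same two ends it also gives a -113.8 kcal/mol reaction energy in electronic energy between the minima at the two ends of the path at B3LYP-D3(BJ)/6-31G(d)//B3LYP-D3(BJ)/def2-SVP in the gas phase. Then come a -113.7 kcal/mol reaction energy in electronic energy between the minima at the two ends of the path at M06-2X/def2-TZVP//B3LYP-D3(BJ)/def2-SVP in the gas phase and a -116.1 kcal/mol reaction energy in electronic energy between the minima at the two ends of the path at ωB97X-D/def2-TZVP//B3LYP-D3(BJ)/def2-SVP in the gas phase.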